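`C[c:1]1[n:5][cH:2][cH:4][n:3][n:9]1.CS[CH:7]=[CH2:8]`

Two new carbon-carbon bonds, C1-C7 and C4-C8, have to be made in `C[c:1]1[n:5][cH:2][cH:4][n:3][n:9]1.CS[CH:7]=[CH2:8]>>CS[C@@H:7]1[C@:1]2(C)[N:5]=[CH:2][C@@H:4]([N:3]=[N:9]2)[CH2:8]1`, and no bond breaks outright. The remaining changes are changes of bond order. In the six-membered ring of `C[c:1]1[n:5][cH:2][cH:4][n:3][n:9]1`, C1-N9, N3-C4, C1-N5 and C2-C4 each drop to a single bond, while N9-N3 and N5-C2 each rise to a double bond. In `[CH2:8]=[CH:7]SC`, C7-C8 drops to a single bond. C1 carries the methyl group, C7 carries the sulfur with its methyl group, and C8 is a methylene end. In the product, C1 and C4 are linked by three two-atom bridges: N9-N3, N5-C2 and C7-C8.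

The step drawn here, read from left to right, is a Diels-Alder reaction of an azine with an alkene.

The saddle point and the minima on both sides were optimised at B3LYP-D3(BJ)/def2-SVP, and every other level discussed here is a single point on those geometries. How high is the barrier of this step, what is its reaction energy, and how far do these two numbers differ from level to level?

Unless something else is named, an energy here is an electronic energy at B3LYP-D3(BJ)/def2-SVP in the gas phase, and a barrier is counted from the separated molecules. The calculation finds a barrier in electronic energy above the separated molecules at B3LYP-D3(BJ)/def2-SVP in the gas phase that comes to 17.7 kcal/mol. For the whole step it has a reaction energy of -12.6 kcal/mol in electronic energy between the separate, relaxed molecules of the two sides at B3LYP-D3(BJ)/def2-SVP in the gas phase.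

A change of basis set comes next. The step now shows a barrier in electronic energy above the separated molecules at B3LYP-D3(BJ)/def2-TZVP//B3LYP-D3(BJ)/def2-SVP in the gas phase that comes to 22.2 kcal/mol. Between the two sides stands a reaction energy of -6.2 kcal/mol in electronic energy between the separate, relaxed molecules of the two sides at B3LYP-D3(BJ)/def2-TZVP//B3LYP-D3(BJ)/def2-SVP in the gas phase. Set against B3LYP-D3(BJ)/def2-SVP, B3LYP-D3(BJ)/def2-TZVP//B3LYP-D3(BJ)/def2-SVP raises the barrier, counted from the separated molecules, by 4.5 kcal/mol, both in electronic energy in the gas phase.

A change of functional at the original basis set comes next. This single point yields a barrier in electronic energy above the separated molecules at PBE0-D3(BJ)/def2-SVP//B3LYP-D3(BJ)/def2-SVP in the gas phase that comes to 14.3 kcal/mol. For the whole step it has a reaction energy of -21.5 kcal/mol in electronic energy between the separate, relaxed molecules of the two sides at PBE0-D3(BJ)/def2-SVP//B3LYP-D3(BJ)/def2-SVP in the gas phase. Set against B3LYP-D3(BJ)/def2-SVP, PBE0-D3(BJ)/def2-SVP//B3LYP-D3(BJ)/def2-SVP lowers the barrier, counted from the separated molecules, by 3.5 kcal/mol, both in electronic energy in the gas phase.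

Two levels remain, and they share one functional and differ in basis set. The first of the two returns a barrier in electronic energy above the separated molecules at ωB97X-D/def2-SVP//B3LYP-D3(BJ)/def2-SVP in the gas phase that comes to 21.6 kcal/mol. Between the two sides it places a reaction energy of -17.3 kcal/mol in electronic energy between the separate, relaxed molecules of the two sides at ωB97X-D/def2-SVP//B3LYP-D3(BJ)/def2-SVP in the gas phase. Set against B3LYP-D3(BJ)/def2-SVP, ωB97X-D/def2-SVP//B3LYP-D3(BJ)/def2-SVP raises the barrier, counted from the separated molecules, by 3.9 kcal/mol, both in electronic energy in the gas phase. The second returns a barrier in electronic energy above the separated molecules at ωB97X-D/6-311+G(d,p)//B3LYP-D3(BJ)/def2-SVP in the gas phase that comes to 23.3 kcal/mol. For the whole step it has a reaction energy of -15.1 kcal/mol in electronic energy between the separate, relaxed molecules of the two sides at ωB97X-D/6-311+G(d,p)//B3LYP-D3(BJ)/def2-SVP in the gas phase. Set against B3LYP-D3(BJ)/def2-SVP, ωB97X-D/6-311+G(d,p)//B3LYP-D3(BJ)/def2-SVP raises the barrier, counted from the separated molecules, by 5.5 kcal/mol, both in electronic energy in the gas phase.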